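What has to be made and what has to be broken, atom by atom? Read it off the labels in this reaction: `CCCc1ccc[n:5][c:8]1[N:7]=[N+:9]=[N-:1]>>CCCc1ccc[n:5]2[c:8]1[n:7][n:9][n:1]2`. The step drawn here, read from left to right, is an azide-tetrazole ring closure.

Start with the new bond. N5 is the ring nitrogen of the pyridine, N1 is the terminal nitrogen of the azide group, and between these two atoms N5-N1 forms. And which bond breaks? None is drawn as broken: N9 and N1 stay joined on both sides of the arrow. N9-N1 is drawn as a double bond in the reactant and as a ring bond in the product, and its bond order goes down. C8-N7 is drawn as a single bond in the reactant and as a ring bond in the product, and its bond order goes up.

Now look at what the reacting atoms carry. The azide chain runs N7, N9, N1, and it is attached through N7 to C8. In the reactant, you see a formal plus charge on N9 and a formal minus charge on N1. In the product, neither atom bears a formal charge.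

What sits around C8? It has two ring neighbours. One is N5, the atom that the chain end has to reach. The other is a ring carbon that bears the propyl group, so you find the propyl chain right beside the carbon that holds the azide group. And around N5? Its other ring neighbour is a carbon that bears a hydrogen, and N5 itself bears no substituent in the reactant.

What do you have at the end? Count the rings in the product: a five-membered ring of four nitrogens and one carbon, fused to a six-membered ring. The two rings share the atoms N5 and C8. N5 is now bonded to three atoms: C8, N1 and its ring carbon. The propyl group stays where it was drawn.

Energies are electronic, at B3LYP-D3(BJ)/def2-SVP in the gas phase, counted from the minimum at the reactant end of the path; how far a bond has come means the share made of its change in Wiberg bond order between the path's two ends. The barrier comes to 19.6 kcal/mol, the reaction energy to -0.2 kcal/mol. The saddle point has N5-N1 at 2.00 Å (bond order 0.43). There the forming bond has come 35% of its way; in its class, 382 steps computed alike, the median is 36% and eight of ten lie between 23% and 39%: this step lies inside that span. These steps split at their median reaction energy, +0.9 kcal/mol: the half with the lower reaction energies has its saddle points at a median of 25%, the other half at 38%: in this class the bonds have come less far at the saddle points of the steps with the lower reaction energies; this step is of the half with the lower reaction energies. From class to class: of the 87 classes computed alike, the third whose median reaction energies are the most downhill (-107.9 kcal/mol to -31.5 kcal/mol) has its classes' saddle points at a median of 27%, the middle third 39%, the third at the uphill end (-9.5 kcal/mol to +39.7 kcal/mol) 51%; this step's class, at +0.9 kcal/mol, is of the last third; for related steps textbooks know this direction, the more downhill the earlier the saddle point, as the Hammond postulate. Within 13 points of the median of this step's class: there lie eight of ten or more of its steps, and so much a next step of the class has to allow for; less far the lower that next step's reaction energy. At the more reliable ωB97M-V/def2-TZVP the median reaction energy for this step's class would be about -5 kcal/mol in place of +0.9 kcal/mol, so over half of the steps counted for it are downhill, not uphill.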